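`CC[n:6]1[cH:1][n:15]c[cH:2]1` is the starting structure of the first reaction, `[H]/[N:3]=[C:7](/[CH:14]=[CH:11]\[N:13]=[CH2:5])[NH2:8]` that of the second reaction. The molecule of the first reaction is a five-membered ring of three carbon atoms and two nitrogen atoms, with an ethyl group on one of the nitrogens. N6 is the nitrogen that bears the ethyl group, and its two neighbours in the ring are C1 and C2. C1 lies between N6 and the other ring nitrogen, N15, and carries one hydrogen. C2 carries H2 and is joined on its other side to the one unlabelled ring carbon, which in turn is joined to N15. Every atom is drawn without a formal charge. Five bonds to hydrogen stand in the ethyl group and three on the ring carbons, eight in all.

The molecule of the second reaction is an open chain. At one end stands C7, which is double-bonded to N3, an imino nitrogen with one hydrogen, and single-bonded to N8, the nitrogen of an amino group. C7 is joined to C14, C14 is double-bonded to C11, and each of these two carbons carries one hydrogen. C11 is joined to N13, and N13 is double-bonded to C5, a terminal methylene carbon. This molecule too is drawn without formal charges. Its bonds to hydrogen are one on N3, two on N8, one each on C14 and C11 and two on C5, seven in all.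

The first reaction ends at `CC[NH+:6]1[CH:1]=[N:15]C=[C-:2]1`. One hydrogen changes its place: C2-H2 breaks and N6-H2 forms. The two atoms between which H2 moves are direct neighbours, and at the transition state three of the five named atoms form a ring, while a bond that changes only in its computed order lies outside it. In the product N6 has four bonds, to the ethyl group, to the former H2, to C1 and to C2, and is drawn with a positive formal charge. C2 has given up its hydrogen, keeps its two ring neighbours and is drawn with a negative formal charge. The product drawing places one double bond between C1 and N15 and another between C2 and the unlabelled carbon. The five-membered ring itself stays closed, and the ethyl group is untouched.

The second reaction ends at `[H]/[N:3]=[C-:7]/[CH:14]=[CH:11]\[N+:13](=[CH2:5])[NH2:8]`. Here the amino group changes its place with both of its hydrogens: C7-N8 breaks and N8-N13 forms. C7 and N13 are not neighbours; C14 and C11 stand between them in the chain. In the product N13 is bonded to C11, to N8 and, by a double bond, to C5, and is drawn with a positive formal charge. C7 keeps its double bond to N3 and its single bond to C14, has two neighbours where it had three, and is drawn with a negative formal charge. New at the end is a nitrogen-nitrogen bond, which the starting chain did not have.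

Read off the drawings, the two reactions are alike in several points. In each, one bond forms and one bond breaks. In each, the group that moves leaves a carbon atom and arrives at a nitrogen atom. In each, an uncharged molecule ends with a positive formal charge on that nitrogen and a negative formal charge on that carbon, and the atoms present are the same at start and end. They are unlike in other points. The first reaction takes place on a ring that stays closed, the second on an open chain. What moves in the first reaction is a single hydrogen atom, in the second a nitrogen atom with two hydrogens attached. The first reaction's charged atoms are bonded to each other in the product; the second reaction's are separated by two carbon atoms. The first reaction ends with a new nitrogen-hydrogen bond and one carbon-hydrogen bond gone; the second ends with every bond to hydrogen where it was. Set side by side by the atoms that move, in the first reaction a hydrogen is among the atoms whose bonds form or break, in the second reaction none is; both start from one molecule and end as one.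

Each barrier is counted from the minimum at the reactant end of the path; all stand at ωB97M-V/def2-TZVP on geometries from B3LYP-D3(BJ)/def2-SVP in the gas phase. A frequency calculation at B3LYP-D3(BJ)/def2-SVP gives the zero-point and thermal terms; the temperature is 298.15 K. For the first reaction, in kcal/mol: 90.4 in electronic energy, 86.6 with zero-point energy, 86.6 as an enthalpy, 86.9 as a free energy (harmonic, 1 atm), 86.6 as a free energy (low modes after Grimme, 1 M). The second reaction's barrier in kcal/mol: electronic energy 92.6; with zero-point energy 90.4; enthalpy 90.0; free energy (harmonic, 1 atm) 91.1; free energy (low modes after Grimme, 1 M) 90.9. A move of the standard state from 1 atm to 1 M changes neither free-energy barrier: one species goes in and one saddle point comes out in each reaction. What is left of the last step once the standard state is set aside, about -0.2 in the first reaction and about -0.2 kcal/mol in the second, is the low modes' treatment after Grimme.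

With a hydrogen on the move in the ring and an amino group on the move in the chain, the calculation finds that zero-point energy shifts the first reaction's barrier by -3.8 and the second reaction's by -2.2 kcal/mol; 1.6 kcal/mol lies between the two steps, and the lower one is the first reaction's. Beside the bonds to hydrogen counted off the two drawings, above 2,500 cm-1 the first reaction has eight modes in the reactant and seven at the saddle point, the second seven and seven; in both the first count equals the number of bonds to hydrogen atoms; C2-H2, the one bond to hydrogen that breaks in the first reaction, stands beside one such mode that is missing at its saddle point; the second reaction has no bond to hydrogen that breaks and keeps every such mode. For the hydrogen shift and the amino-group shift in turn, the modes above 2,500 cm-1 move the first reaction's barrier by -4.6 and the second's by +0.2 kcal/mol: the first reaction's part is the lower by 4.8 kcal/mol; all other modes together move the first's by +0.8 and the second's by -2.4 kcal/mol. Here, in the pair of a hydrogen shift and an amino-group shift, as in 79 of 100 pairs of this kind, the reaction with a hydrogen among the atoms whose bonds form or break has the lower zero-point step. In the first reaction the bond to hydrogen that is being broken has lost its stiff stretch at the saddle point: that motion has become the way over the barrier; half a quantum of a stretch near 3,000 cm-1, some 4 kcal/mol, is no longer there to be paid. For the ethyl-bearing ring, whose hydrogen goes from carbon to nitrogen, -3.8 kcal/mol is the first reaction's zero-point step; the 624 reactions from one molecule, where a hydrogen goes from carbon to nitrogen, have a median of -3.9, with the first tenth at -4.9 and the last at -3.1 kcal/mol: it lies between the two tenths. In the open chain, whose amino group goes from carbon to nitrogen, the second reaction's zero-point step, -2.2 kcal/mol, lies between the first and the last tenth of the 5,257 reactions from one molecule with no hydrogen among the atoms whose bonds form or break: median -1.9, first and last tenth -3.3 and -0.8 kcal/mol. Across the pair, hydrogen shift and amino-group shift, in electronic energy the second reaction's barrier is the higher by 2.2 kcal/mol, in free energy (low modes after Grimme, 1 M) by 4.3 kcal/mol: the gap has grown by 2.1 kcal/mol.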